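Same atoms, same bonds on either side of this step: nothing forms or breaks, and the start and the end share one drawing. `C1CCCCC1[NH:12][c:10]1n2cccnc2[n:11][c:5]1-[c:8]1[c:6]([C:7]([F:3])(F)[F:9])[cH:1]c(Br)c[cH:2]1` Track C8-C5, the link from the benzene ring to the fused ring system that carries the cyclohexylamino group. What happens here is the passage of two joined aromatic rings through a common plane. Around C8-C5, C10 bears a nitrogen substituent, N11 is bare, C6 bears a trifluoromethyl group and C2 bears a hydrogen. Behind energies and coordinates stands a neural network potential named OrbMol v2.

Given only the drawing and the motion, the forecaster reasoned that the trifluoromethyl group was large enough to hold the rings well out of one plane at the start, even with the five-membered ring splaying its substituents outward. It mistakenly judged that little conjugation was lost in that pose, when so large a twist removes much of the conjugation between the rings, and it thought that the hydrogen on N12 could lean toward the benzene face or the fluorines for a little extra stabilisation. This path looked like the easier passage, with the trifluoromethyl group sliding past N11 rather than past the amine, though the forecaster saw electrostatic repulsion adding to the contact between the fluorines and the lone pair on N11. It pictured H2 pressing against N12, and reckoned the amine could pivot and pyramidalise to relieve this, while the angles at C5 and C8 opened and the trifluoromethyl group rotated to stagger a fluorine. It counted some conjugation regained in the flat form against a little of the cost. The forecaster settled on a moderate barrier, too low for the rotation to keep the forms apart.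

Gas-phase electronic energy is meant, measured from the starting form. The path crosses a saddle point 7.5 kcal/mol above the start. A single starting conformer lies behind the barrier. On the barrier the forecaster said 7.0 kcal/mol, which is 0.5 kcal/mol too low. The end lies at 0.7 kcal/mol against the start, which counts as level.

Now the geometry, point by point. At the top C6 faces N11 and C2 faces C10. The twist about C8-C5 moves from about 60° at the outset to 11° at the top and to about 55° at the finish, and the forecast of 60° for the twist at the start met the computed value. At the top the torsion angle C6-C8-C5-C10 comes to -168°.

Worth copying down next, the contacts. Where C6 passes N11, the nearest approach is F9···N11 at 2.69 Å. On the edge where C2 faces C10, the closest contact at the top is H2···N12 at 2.24 Å. The group joined through C7-C6 turns as well: the torsion F3-C7-C6-C1 is 109° at the top.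

Last, the bookkeeping around the link. C8-C5 is 1.48 Å at all three points. A second flat form, C6 beside C10, was left out. The angle C2-C8-C5 is 117° at the outset, 118° at the top and 118° at the finish. The potential imitates ωB97M-V/def2-TZVPD.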